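What does this ring do when it reacts, and how high is the barrier on the way: `C[Si](C)(C)C[C:8]1=[CH:2][CH2:6][N:9]=[N:7][C@@H:1]1C>>C[Si](C)(C)C/[C:8](=[CH:1]\C)[CH:2]=[CH2:6].[N:7]#[N:9]`?

The forecaster thought at once of dinitrogen, a very stable small molecule that should leave the ring. Before we follow that thought, let us read the drawing together, one atom at a time. The ring of the reactant has six atoms, and walking round it we meet C1, C8, C2, C6, N9 and N7. C1 carries a methyl group and a hydrogen. Its neighbour C8 carries the trimethylsilylmethyl group. C2 bears one hydrogen, and C6 is a plain methylene. The ring holds two double bonds: one between C8 and C2, the other between N9 and N7.

As drawn, from left to right, this step is a retro-Diels-Alder loss of dinitrogen from a 3,6-dihydropyridazine to a diene.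

Now compare the two sides of the arrow. C1-N7 and C6-N9 break, so the ring opens at two places and one molecule becomes two. C1-C8 rises to a double bond, and so does C2-C6. C8-C2 drops to a single bond, and N9-N7 ends as the triple bond of dinitrogen. The diene on the right keeps the methyl group on C1 and the silicon-bearing group on C8.

Here is how the forecaster went on from the structures. The forecaster reasoned that the step should be strongly downhill in free energy, because the products would hold dinitrogen and one more particle than the reactant. The forecaster concluded that the transition state should resemble the reactant and come early. It expected both breaking bonds to be stretched but far from severed. The forecaster argued that the two bonds should differ. It reasoned, mistakenly, that the carbon-silicon bond could donate into partial positive character at C8 and C1 as C1-N7 loosened: such a charge would fall on C1 and C2, the ends of the allyl unit, and not on the middle carbon C8, where the silicon-bearing group sits. C6 would stay a plain methylene, so on the forecaster's premise C1-N7 should be the longer bond and C6-N9 the shorter. The forecaster expected the ring to lose its nitrogen with ease, because the formation of dinitrogen should already be felt at the transition state.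

Let us take the lengths one bond at a time. The calculation places a C1-N7 distance of 1.52 Å at the reactant end of the path, and then a C1-N7 distance of 1.85 Å at the transition state. The forecast of 2.12 Å for C1-N7 is 0.27 Å longer than the calculated value. The other breaking bond starts from a C6-N9 distance of 1.51 Å at the reactant end of the path and reaches a C6-N9 distance of 1.80 Å at the transition state. The forecast of 2.02 Å for C6-N9 is 0.22 Å longer than the calculated value. Set side by side, C1-N7 at the transition state, 1.85 Å, is longer than C6-N9, 1.80 Å.

The next question is how far each bond has come, and for that, bond orders are Wiberg bond orders in the IAO basis and charges are IAO charges, at B3LYP-D3(BJ)/def2-SVP. The two breaking bonds show a C1-N7 bond order of 0.57 at the transition state and a C6-N9 bond order of 0.61. Around the carbon part of the ring the optimised saddle point has a C1-C8 bond order of 1.24, a C2-C6 bond order of 1.28 and a C8-C2 bond order of 1.53. Between the two nitrogens stands an N9-N7 bond order of 2.33. C1-N7 has made 39% of its change in bond order, and C6-N9 has made 36% of its change in bond order. At the transition state, C1-N7 and C6-N9 are about equally far along. Along the path C1-N7 and C6-N9 change together, and the path has a single stage. The two breaking bonds have made 37% of their change in bond order on average at the transition state. The blind forecast that the transition state would be early holds: the saddle point is early.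

That leaves the energy, which needs its convention stated: energies are given in free energy (low modes after Grimme, 1 M) at ωB97M-V/def2-TZVP//B3LYP-D3(BJ)/def2-SVP in the gas phase, unless something else is named, and a barrier is counted from the reactant at its lowest located minimum. For the step as a whole the calculation holds a -49.0 kcal/mol reaction energy in free energy (low modes after Grimme, 1 M) between the separate, relaxed molecules of the two sides at ωB97M-V/def2-TZVP//B3LYP-D3(BJ)/def2-SVP in the gas phase. On the way the molecule has to pass a barrier in free energy (low modes after Grimme, 1 M) above the reactant at its lowest located minimum at ωB97M-V/def2-TZVP//B3LYP-D3(BJ)/def2-SVP in the gas phase that comes to 10.5 kcal/mol. The blind forecast of 26.0 kcal/mol for the barrier in free energy (low modes after Grimme, 1 M) above the reactant at its lowest located minimum at ωB97M-V/def2-TZVP//B3LYP-D3(BJ)/def2-SVP in the gas phase lies 15.5 kcal/mol over the calculated value.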